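`CC(=O)O/[CH:1]=[CH:9]/[CH:2]=[CH2:4].CN(C)C(=O)[C:7]#[CH:5]`

The bonds to be made are C4-C7 and C1-C5, in the labelled reaction `CC(=O)O/[CH:1]=[CH:9]/[CH:2]=[CH2:4].CN(C)C(=O)[C:7]#[CH:5]>>CC(=O)O[C@H:1]1[CH:9]=[CH:2][CH2:4][C:7](C(=O)N(C)C)=[CH:5]1`. The step drawn here, read from left to right, is a Diels-Alder reaction with an alkyne as the dienophile. Turning an acyl group about its bond to the alkyne carbon can give more than one saddle point, and only one of them is given here, so its barrier is not shown to be the lowest; a check of eight reactions of amide, aldehyde, trifluoromethyl ketone and diester alkynes (b3lyp-d3bj with def2-svp, up to five starts each) found two to four, the two lowest about the same in height on six, close on two. The diene is `[CH2:4]=[CH:2]/[CH:9]=[CH:1]/OC(C)=O`, a chain of four carbons running C1, C9, C2, C4, with double bonds at C9-C1 and C4-C2. C1 carries one hydrogen and the oxygen of an acetoxy group, and C4 is a methylene end. The alkyne is `[CH:5]#[C:7]C(=O)N(C)C`: C5 carries a hydrogen, and C7 carries the carbonyl carbon of a dimethylamide group. No bond has to break outright. C9-C1 drops to a single bond, C4-C2 drops to a single bond, C2-C9 rises to a double bond, and C7-C5 drops to a double bond. The new bond C4-C7 ties the methylene end to the alkyne carbon with the dimethylamide group, and the new bond C1-C5 ties the carbon with the acetoxy group to the alkyne carbon with the hydrogen. The product `CC(=O)O[C@H:1]1[CH:9]=[CH:2][CH2:4][C:7](C(=O)N(C)C)=[CH:5]1` has a new six-membered carbon ring, with its double bonds at C2-C9 and C7-C5. In that ring C1 is a stereocentre bearing a hydrogen and the acetoxy group, and C4 is a methylene between C2 and C7. Both barriers are electronic energies in the gas phase, counted from the separated molecules, on geometries from B3LYP-D3(BJ)/def2-SVP. 13.3 kcal/mol at B3LYP-D3(BJ)/def2-SVP, 18.7 kcal/mol at ωB97M-V/def2-TZVP: this step's barrier moves by +5.4 kcal/mol between the two. The moves of 377 steps computed alike in its class have the median +6.2 kcal/mol; the middle eight tenths reach from +4.8 kcal/mol to +8.3 kcal/mol: this step lies inside that span. What carries over to a next step computed alike is the barrier at B3LYP-D3(BJ)/def2-SVP plus the class's median, with an allowance of 2.1 kcal/mol, as an estimate of the barrier at ωB97M-V/def2-TZVP: no fewer than eight of ten counted steps lay within the allowance. Left as it stands, this step's 13.3 kcal/mol at B3LYP-D3(BJ)/def2-SVP lies 5.4 kcal/mol from its barrier at ωB97M-V/def2-TZVP; after the median is added the sum, 19.5 kcal/mol, stands 0.8 kcal/mol away, within the allowance. This step belongs to the 377 steps counted.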